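Let us start with what stands on the board. The alkene is `[CH2:9]=[CH:1]C`: C1 carries a methyl group and one hydrogen, and C9 is the methylene end. Its partner is `O[C:3]1([OH:7])[CH2:6]N1`, a ring of three atoms made of C3, C6 and a nitrogen. C3 bears two hydroxyl groups, one of them being O7 with H7 on it, and C6 is a plain methylene group next to the nitrogen. The product is `CC(C)CNC(=O)O`.

Comparing the two sides, we read off the bookkeeping. C9-H7 forms and C1-C6 forms. O7-H7 breaks and C6-C3 breaks, so the small ring is opened. C3-O7 rises to a double bond, and C1-C9 drops to a single bond. The reacting atoms C1, C9, H7, O7, C3 and C6 close a ring of six atoms at the transition state.

What would one say without a computer? The forecaster reasoned that an alkene carbon accepts a proton poorly and that the saturated C6 has to be pulled off C3 before it can bond to C1. It expected a high barrier on these grounds, eased by the opening of the small ring and by the carbonyl group that should arise at C3. The forecaster thought that the energy released would pull the transition state toward the reactants, while it thought the heavy reorganisation of bonds would push it toward the products. It concluded that the two pulls would cancel and guessed a central position. The forecaster judged H7 to be the most mobile atom, and it reasoned that its arrival at C9 should put positive character on C1. It argued that breaking C6-C3 ahead of that would leave a carbanion at C6 with nothing to take it up. It therefore expected O7-H7 to change before C6-C3, and it expected the carbon events to make up a second stage of the same path.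

Now we walk along the path. Two conventions come before anything else. For the energies, unless something else is named, an energy here is an electronic energy at B3LYP-D3(BJ)/def2-SVP in the gas phase, and a barrier is counted from the complex of the two partners. For the bonds, the bond orders are of Wiberg's kind, in the IAO basis.

We stop on the way up and look at where H7 stands between O7 and C9, and at the ring bond of C6: 25% into the stretch of the path in which the bonds change, the electronic energy at B3LYP-D3(BJ)/def2-SVP in the gas phase stands at 37.1 kcal/mol above the complex of the two partners; C9-H7 is 1.38 Å long (bond order 0.39), C1-C6 is 2.44 Å long (0.20), O7-H7 is 1.22 Å long (0.47), C6-C3 is 1.69 Å long (0.68).

Where is the top? In the calculation, the transition state comes at 30% of the stretch of the path in which the bonds change. There we find a barrier in electronic energy above the complex of the two partners at B3LYP-D3(BJ)/def2-SVP in the gas phase that comes to 38.7 kcal/mol. On the same geometry, the second level yields a barrier in electronic energy above the complex of the two partners at ωB97M-V/def2-TZVP//B3LYP-D3(BJ)/def2-SVP in the gas phase that comes to 46.9 kcal/mol. As to the height, the blind forecast of 38.0 kcal/mol for the barrier in electronic energy above the complex of the two partners at B3LYP-D3(BJ)/def2-SVP in the gas phase lies 0.7 kcal/mol under the calculated value and counts as a hit. On the question of location, the blind forecast that the transition state would be central holds: judged by how far the bond changes have come, the transition state is central.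

What is there to look at beyond the top? The contact between C6 and C1, and what remains between C6 and C3: 73% into the stretch of the path in which the bonds change, the electronic energy at B3LYP-D3(BJ)/def2-SVP in the gas phase stands at 6.8 kcal/mol above the complex of the two partners; C9-H7 is 1.10 Å long (bond order 0.89), C1-C6 is 2.14 Å long (0.81), O7-H7 is 1.77 Å long (0.05), C6-C3 is 2.08 Å long (0.10).

What about the sequence of the two breaking bonds? At the top itself, at the transition state, C6-C3 is less advanced than O7-H7. Along the whole path, O7-H7 reaches half of its change at 27% of the stretch of the path in which the bonds change, and C6-C3 reaches half of its change at 36% of that stretch. The blind forecast that O7-H7 would change before C6-C3 along the path has the numbers leaning in its favour: they put O7-H7 ahead, though not by enough on every measure for a firm call. For the profile as a whole, the forecast that the path would run in two stages does not hold: the path has a single stage.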